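In `C[C:2](=O)[O:7]/[CH:1]=[CH:6]\[CH:5]=[N:8]\C(F)F>>C[C:2](=O)[N:8](C(F)F)/[CH:5]=[CH:6]\[CH:1]=[O:7]`, an acetyl group sits on O7 and a difluoromethyl group on N8. The step drawn here, read from left to right, is a 1,5-shift of an acyl group from oxygen to nitrogen. The reactant is an enol ester joined to an imine: O7 stands on C1, C1 is double-bonded to C6, C6 is singly bonded to C5, and C5 is double-bonded to N8. As drawn, O7 and C5 stand cis across the C6-C1 double bond. The reacting carbon C2 is the carbonyl carbon of the acetyl group; it bears a methyl group, its carbonyl oxygen and O7. C1, C6 and C5 each carry one hydrogen. In the step, the N8-C2 bond forms and the O7-C2 bond breaks. C1-O7 rises to a double bond, C5-C6 rises to a double bond, N8-C5 drops to a single bond and C6-C1 drops to a single bond. The product is an amide at one end and an aldehyde at the other: N8 now bears the acetyl group, the difluoromethyl group and C5, and O7 is the aldehyde oxygen on C1. Geometries from B3LYP-D3(BJ)/def2-SVP; on them electronic energies in the gas phase, barriers from the reactant at its lowest located minimum. This step's barrier is 17.9 kcal/mol at B3LYP/def2-SVP and 14.4 kcal/mol at B3LYP-D3(BJ)/def2-SVP: it moves by -3.5 kcal/mol. The class's own record, 146 steps computed alike: a median move of -3.3 kcal/mol, eight of ten from -4.8 kcal/mol to -0.8 kcal/mol: this step lies inside that span. For a next step of this class computed alike, add the class's median to its barrier at B3LYP/def2-SVP and allow 2.5 kcal/mol either way for the barrier at B3LYP-D3(BJ)/def2-SVP: the sum lay that near in eight of ten or more of the steps counted. Taken as it is, this step's barrier at B3LYP/def2-SVP misses the one at B3LYP-D3(BJ)/def2-SVP by 3.5 kcal/mol; the sum with the median, 14.6 kcal/mol, is 0.2 kcal/mol off, within the allowance. This step is itself among the 146 steps counted.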